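The bonds to be made and broken are read from the labelled reaction `O=C[C:8]([CH:3]=[CH2:6])=[CH2:4].C[C:2](c1ccco1)=[S:7]>>C[C@:2]1(c2ccco2)[CH2:4][C:8](C=O)=[CH:3][CH2:6][S:7]1`. As drawn, from left to right, this step is a hetero-Diels-Alder reaction of a diene with a thiocarbonyl compound. The diene `[CH2:6]=[CH:3][C:8](=[CH2:4])C=O` is a four-carbon chain running C4, C8, C3, C6, drawn with double bonds at C4-C8 and C3-C6. The thiocarbonyl compound `C[C:2](=[S:7])c1ccco1` has its double bond between C2 and S7. The product `C[C@:2]1(c2ccco2)[CH2:4][C:8](C=O)=[CH:3][CH2:6][S:7]1` is a six-membered ring made up of S7, C2, C4, C8, C3 and C6. Two bonds form: C4-C2 joins the methylene end C4 of the diene to the thiocarbonyl carbon, and C6-S7 joins the methylene end C6 to sulfur. Each of C2-S7, C4-C8 and C3-C6 drops to a single bond, and C8-C3 rises to a double bond. No bond in the drawing breaks outright. C8 carries a formyl group, C3 carries one hydrogen, and C4 and C6 carry two hydrogens each. C2 carries a methyl group and a furan ring, which is joined through the carbon next to the furan oxygen. In the product C2 is a stereocentre, drawn with one configuration. By reaction energy is meant the difference between the separate, relaxed molecules of the two sides; the comparison is of electronic energies in the gas phase; the two levels differ in how the energy is computed, not in the structures: the geometries are those of B3LYP-D3(BJ)/def2-SVP. The reaction energy of this step is -25.8 kcal/mol at B3LYP/def2-SVP, -36.3 kcal/mol at B3LYP-D3(BJ)/def2-SVP: the reaction energy shifts by -10.5 kcal/mol. For this class (160 counted steps), the median shift is -11.5 kcal/mol, with eight of ten between -14.2 kcal/mol and -7.9 kcal/mol; this step is among those counted and lies inside that span. Given a further step of the class, take 11.5 kcal/mol off the value at B3LYP/def2-SVP, and the result estimates that step's reaction energy at B3LYP-D3(BJ)/def2-SVP, give or take 3.6 kcal/mol, as far as that span reaches from the median; it is the shift's spread that the margin measures: how near either level comes to the true value is another matter. Applied to this step, the rule turns -25.8 kcal/mol into -37.3 kcal/mol (less 11.5 kcal/mol); at B3LYP-D3(BJ)/def2-SVP the calculation gives -36.3 kcal/mol; the two values lie 1.0 kcal/mol apart, inside the margin; without the median shift the two values lie 10.5 kcal/mol apart.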